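In the reaction `C[C:6](=[CH2:9])[CH2:7][S@:5](C)=[N:8]C(=O)c1ccccc1Cl>>C[C:6]([CH2:9][N:8](C(=O)c1ccccc1Cl)[S:5]C)=[CH2:7]`, the sulfur S5 of the reactant bears a methyl group, a doubly bonded nitrogen N8 and the methylene carbon C7, while N8 bears a benzoyl group with a chlorine ortho to the carbonyl. The step drawn here, read from left to right, is a [2,3] rearrangement of an allyl sulfilimine to an N-allyl sulfenamide. Next to C7 stands C6, which carries a methyl group and a double bond to the terminal methylene C9. The reacting atoms make up one open chain, running from N8 over S5, C7 and C6 to C9. Both sides are a single neutral molecule of one composition, with no formal charge drawn on either. The reactant is the sulfilimine, with S5 drawn as a stereocentre; the product is the sulfenamide, with no stereocentre drawn at S5. On the product side the bond C9-N8 forms, joining the two ends of the chain, and the bond C7-S5 breaks. In the carbon chain, C6-C7 rises to a double bond and C9-C6 drops to a single bond. The sulfur-nitrogen bond is drawn double in the reactant and single in the product. C7, a methylene between S5 and C6 in the reactant, is the terminal methylene of the product, and C9 is the methylene between C6 and N8. N8 carries three single bonds in the product, one of them to the carbonyl carbon of the benzoyl group. Throughout this class one molecule becomes another; the level is B3LYP-D3(BJ)/def2-SVP in the gas phase, for geometries and harmonic frequencies too; the two reaction energies told here are taken between the reactant and the product, each at its lowest located minimum, as the product side's energy less the reactant side's. This step has an electronic reaction energy of -29.6 kcal/mol; with zero-point energy it stands at -28.6 kcal/mol: a correction of +1.0 kcal/mol. Zero-point energy is what vibrations hold even at absolute zero, and the correction is its change from the reactant side to the product side; as many molecules leave as entered, and what changes is how stiff the vibrations are. For the 17,607 computed steps of whatever class in which one molecule becomes another, the largest with 26 non-hydrogen atoms, the corrections have their median at 0.0 kcal/mol; -0.9 kcal/mol to +1.9 kcal/mol holds four in five; without a class to go by, the rule by the count of molecules gives the estimate: the electronic reaction energy itself, with a margin of 1.9 kcal/mol. Among 70 counted steps of this class the median correction is +1.1 kcal/mol; +0.6 kcal/mol to +1.3 kcal/mol holds four in five; the step told here stands inside that range. With the class known, add 1.1 kcal/mol to a further step's electronic reaction energy to get the one with zero-point energy, with a margin of 0.5 kcal/mol, that range's farthest reach from its median, which covers at least four in five of the counted steps; neither margin says how accurate a reaction energy is at this level: each measures the spread of the correction. This step by the count of molecules: -29.6 kcal/mol unchanged, against -28.6 kcal/mol from the calculation, a gap of 1.0 kcal/mol, inside the count's margin of 1.9 kcal/mol. With the class known, -29.6 kcal/mol plus 1.1 kcal/mol comes to -28.5 kcal/mol, which leaves 0.1 kcal/mol to the computed -28.6 kcal/mol, inside the class's margin of 0.5 kcal/mol; on this step the class's rule is the closer of the two. The def2-SVP basis is too small for the bonds of oxidised sulfur. On the same geometries the more reliable ωB97M-V/def2-TZVP gives this step an electronic reaction energy of -21.4 kcal/mol.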